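The ring of five reacting atoms at the saddle point comes first, and I need the step as drawn to name them: `[CH:2]#[N+:5][NH-:7].C[C:8](Oc1ccccc1)=[CH2:3]>>C[C@:8]1(Oc2ccccc2)[NH:7][N:5]=[CH:2][CH2:3]1`. The five atoms are C2, N5, N7, C8 and C3. Three of them come from the small molecule on the left. C2 carries one hydrogen and is drawn with a triple bond to N5. N5 bears the positive formal charge. N7 bears the negative one and carries a hydrogen. The other two come from the alkene. C3 is its methylene end. C8 carries a methyl group and a phenoxy group.

Now the bonds. Two bonds form: C2-C3 is one, N7-C8 is the other. C3-C8 drops to a single bond. C2-N5 is drawn triple on the left and double on the right. In the product, C8, N7, N5, C2 and C3 make a five-membered ring, and the phenoxy group stays on C8.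

As drawn, from left to right, this step is a 1,3-dipolar cycloaddition of a nitrile imine to an alkene.

I settle the geometries next. The saddle point and the minima on both sides were optimised at B3LYP-D3(BJ)/def2-SVP. Every other level is a single point on those geometries. That leaves me three questions. How high is the barrier at the geometry's own level? What does each other level give for this saddle point? How far does each of those numbers stand from the first one?

I fix the convention now: Here the level is B3LYP-D3(BJ)/def2-SVP in the gas phase, energies are told in electronic energy and a barrier is measured from the separated molecules, save where something else is named. The calculation gives a barrier of 4.3 kcal/mol in electronic energy above the separated molecules at B3LYP-D3(BJ)/def2-SVP in the gas phase. I write that down and move on to the single points, one at a time. I begin with a barrier of 11.1 kcal/mol in electronic energy above the separated molecules at B3LYP/def2-SVP//B3LYP-D3(BJ)/def2-SVP in the gas phase. Then I note a barrier of 7.0 kcal/mol in electronic energy above the separated molecules at B3LYP-D3(BJ)/def2-TZVP//B3LYP-D3(BJ)/def2-SVP in the gas phase. My last entry is a barrier of 6.3 kcal/mol in electronic energy above the separated molecules at M06-2X/6-31G(d)//B3LYP-D3(BJ)/def2-SVP in the gas phase.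

Now the other end of the path, the ring product against the two reactants. The geometry's own level has a reaction energy of -63.9 kcal/mol in electronic energy between the separate, relaxed molecules of the two sides at B3LYP-D3(BJ)/def2-SVP in the gas phase. I keep the order of my list. The first single point has a reaction energy of -57.2 kcal/mol in electronic energy between the separate, relaxed molecules of the two sides at B3LYP/def2-SVP//B3LYP-D3(BJ)/def2-SVP in the gas phase. The second has a reaction energy of -57.0 kcal/mol in electronic energy between the separate, relaxed molecules of the two sides at B3LYP-D3(BJ)/def2-TZVP//B3LYP-D3(BJ)/def2-SVP in the gas phase. The third has a reaction energy of -73.3 kcal/mol in electronic energy between the separate, relaxed molecules of the two sides at M06-2X/6-31G(d)//B3LYP-D3(BJ)/def2-SVP in the gas phase.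

Back to the saddle point for my last question, in the same order of levels. Set against B3LYP-D3(BJ)/def2-SVP, B3LYP/def2-SVP//B3LYP-D3(BJ)/def2-SVP raises the barrier, counted from the separated molecules, by 6.8 kcal/mol; both barriers are in electronic energy in the gas phase. I take the second entry: set against B3LYP-D3(BJ)/def2-SVP, B3LYP-D3(BJ)/def2-TZVP//B3LYP-D3(BJ)/def2-SVP raises the barrier, counted from the separated molecules, by 2.7 kcal/mol; both barriers are in electronic energy in the gas phase. I finish with the third: set against B3LYP-D3(BJ)/def2-SVP, M06-2X/6-31G(d)//B3LYP-D3(BJ)/def2-SVP raises the barrier, counted from the separated molecules, by 2.0 kcal/mol; both barriers are in electronic energy in the gas phase. Outside that comparison, ωB97M-V/def2-TZVP, which benchmarks usually find more accurate, gives this step a barrier of 9.0 kcal/mol and a reaction energy of -68.6 kcal/mol on the same geometries.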